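Trust the drawing and nothing else, and read it atom by atom: `C[C@@H:7]1[C:3](=O)[CH:6]=[C:9]1c1ccccc1F>>C/[CH:7]=[C:9](\c1ccccc1F)[CH:6]=[C:3]=O`. The reactant is a four-membered ring of carbon atoms with one carbonyl group in it. Its ring atoms are C3, C6, C9 and C7, linked in that order, and C7 is bonded back to C3. C3 is the carbonyl carbon, with its oxygen outside the ring. C6, next to it, carries one hydrogen and is joined by the ring's double bond to C9. C9 carries the aryl group, a phenyl ring with a fluorine on the carbon next to the point of attachment. C7 carries a methyl group and one hydrogen, and it is the one stereocentre of the ring. So the two atoms of the bond in question are a carbonyl carbon and a carbon with a methyl group on it.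

As drawn, from left to right, this step is an electrocyclic ring opening of a cyclobutenone to a vinylketene.

The right-hand side of the arrow settles what has to change. C3-C7 breaks, and it is the one bond in the drawing that does. C6-C9 drops to a single bond. C9-C7 rises to a double bond. C3-C6 rises to a double bond, which leaves C3 with double bonds to C6 and to its oxygen. The fluorophenyl group stays on C9 and the methyl group stays on C7 on both sides of the arrow. What the drawing leaves open is how high the path goes and where along it the bonds move. Those answers belong to the calculation.

The setting, unless another is named: electronic energy, B3LYP-D3(BJ)/def2-SVP, the gas phase; a barrier is measured from the minimum at the reactant end of the path. By bond order is meant the Wiberg bond order in the IAO basis.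

What of C3-C7, the bond that has to break? 5% of the way along the stretch of the path in which the bonds change the electronic energy at B3LYP-D3(BJ)/def2-SVP in the gas phase lies 11.8 kcal/mol above the minimum at the reactant end of the path; C3-C7 measures 1.67 Å (bond order 0.85). Where along that stretch does C3-C7 reach the midpoint of its change? C3-C7 is half changed at 49% of the stretch of the path in which the bonds change. And where does the transition state lie? The transition state comes at 53% of that stretch. Judged by how far the bond change has come at the transition state, 56% (under 40% early, over 60% late), the transition state is central; the per cent of the stretch says where it lies on the way, which is another measure.

How high does the path go at that transition state? The calculation finds a barrier above the minimum at the reactant end of the path, in electronic energy at B3LYP-D3(BJ)/def2-SVP in the gas phase that comes to 25.5 kcal/mol. Beside it stands a barrier above the minimum at the reactant end of the path, in electronic energy at ωB97M-V/def2-TZVP//B3LYP-D3(BJ)/def2-SVP in the gas phase that comes to 28.1 kcal/mol. The path has a single stage.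

What remains of C3-C7 on the far side of the transition state? 76% of the way along the stretch of the path in which the bonds change the electronic energy at B3LYP-D3(BJ)/def2-SVP in the gas phase lies 20.8 kcal/mol above the minimum at the reactant end of the path; C3-C7 measures 2.30 Å (bond order 0.19). The point at 76% of that stretch is not the path's end: its energy stands 18.5 kcal/mol above the minimum at the product end of the path. The calculation gives a reaction energy of 2.3 kcal/mol between the minima at the two ends of the path, in electronic energy at B3LYP-D3(BJ)/def2-SVP in the gas phase.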